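Question: which bonds change in `C/[CH:4]=[N+:2](/N)[CH2-:5].C[CH3:3]>>C[CH2:4][N:2](N)[CH2:5][CH2:3]C`, and how far is the barrier of this step corrected?

The bonds change in a ring of five atoms at the saddle point: C5, C3, H3, C4 and N2. The steps classed with this one are steps that start from two molecules, taken from a public data set and computed anew; they share one pattern of bonds with it: a carbon-carbon bond forms, a carbon-hydrogen bond forms, a carbon-hydrogen bond breaks and a carbon-nitrogen double bond becomes a single bond. The class takes in which changing bonds share an atom and leaves out all else in a structure; in size the members go up to 10 non-hydrogen atoms.

One molecule, `[CH2-:5]/[N+:2](N)=[CH:4]\C`, has N2 at its centre, with a formal positive charge. N2 carries an amino group, a double bond to C4, and C5, a methylene end with a formal negative charge. C4 bears one hydrogen and a methyl group. The other molecule, `C[CH3:3]`, is ethane: C3 bears a methyl group and three hydrogens, one of which is H3. C5-C3 forms between the methylene end and a carbon of ethane. C3-H3 breaks and C4-H3 forms, in the same step, which hands H3 from the carbon of ethane to C4. C4-N2 drops to a single bond. In the product, `C[CH2:3][CH2:5][N:2](N)[CH2:4]C`, N2 is neutral and bears the amino group, an ethyl group through C4 and a propyl group through C5, and C3 is now a methylene unit of that propyl group.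

One level throughout, B3LYP-D3(BJ)/def2-SVP, gas phase, geometries and harmonic frequencies included; in this class two molecules meet at the saddle point; each barrier is taken from the separated molecules. Vibrations keep half a quantum each even at absolute zero: the zero-point energy; its change on the way to the saddle point goes into the barrier. This step's barrier goes from 35.7 kcal/mol in electronic energy to 35.1 kcal/mol with zero-point energy: by -0.6 kcal/mol. Four in five of 64 counted steps of the class show a correction from -1.6 kcal/mol to -0.2 kcal/mol, median -0.9 kcal/mol; this step's correction lies inside that range. On a further step of the class take 0.9 kcal/mol off the electronic barrier and keep a margin of 0.7 kcal/mol: that held in at least four of five counted steps. What the median correction gives here, 34.8 kcal/mol, misses the computed 35.1 kcal/mol by 0.3 kcal/mol: inside the margin.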